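Straight off the drawing, a methoxy group and a hydrazine nitrogen sit on neighbouring carbons: `C[O:8][CH2:2][C@H:7](C)[N:1](C)N>>C[O:8][C@H:7](C)[CH2:2][N:1](C)N`. What changes in this step is this: a carbon-nitrogen bond forms, a carbon-oxygen bond forms, a carbon-nitrogen bond breaks and a carbon-oxygen bond breaks; the class of this step holds steps that start from one molecule, taken from two public data sets and computed anew, that share one pattern of such changes with it. In the steps of one class the same bonds change and the same ones share an atom; the members have at most 10 non-hydrogen atoms. The reactant is one open chain holding an ether and a hydrazine. O8 is the methoxy oxygen: it carries a methyl group and is bonded to C2, a methylene carbon. C2 is joined to C7, a stereocentre that bears one hydrogen and a methyl group. C7 is bonded to N1, the hydrazine nitrogen, which carries a methyl group and an amino group. Now the changes. C2-O8 breaks and C7-N1 breaks; C2-N1 forms and C7-O8 forms. Each carbon gives up the heteroatom it held and takes the one held by its neighbour. At the saddle point C2, N1, C7 and O8 make up a ring of four atoms. The product is an isomer of the reactant, and its new bonds put N1 on C2 and O8 on C7: C2 is now a methylene carbon bearing the hydrazine nitrogen, and C7 is a stereocentre bearing the methoxy group beside its hydrogen and methyl group. The geometries come from B3LYP-D3(BJ)/def2-SVP; the barriers, electronic energies in the gas phase, count from the minimum at the reactant end of the path. Between B3LYP-D3(BJ)/def2-SVP and ωB97M-V/def2-TZVP this step's barrier moves by -0.6 kcal/mol: from 81.4 kcal/mol to 80.8 kcal/mol. Its class, 107 steps computed alike, has a median of +1.4 kcal/mol for that change, with eight of ten from -1.9 kcal/mol to +6.9 kcal/mol: this step lies inside that span. The class's median move, +1.4 kcal/mol, is smaller than the allowance, so it is the allowance that counts; for a next step computed alike expect the barrier at ωB97M-V/def2-TZVP within 5.5 kcal/mol of its barrier at B3LYP-D3(BJ)/def2-SVP plus the class's median: the sum lay that near in eight of ten or more of the steps counted. With nothing added this step's barriers at B3LYP-D3(BJ)/def2-SVP and at ωB97M-V/def2-TZVP lie 0.6 kcal/mol apart; adding the median gives 82.8 kcal/mol and leaves 2.0 kcal/mol: within the allowance; for this one step adding the median widens the miss. This step is itself among the 107 steps counted.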